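Start with what sits on the reacting atoms in `COC[c:4]1[n:1][n:6](C)[c:3](=O)[o:7]1`: C4 carries a methoxymethyl group, N6 carries a methyl group, C3 carries a carbonyl oxygen, and N1 and O7 carry no substituent. The right-hand side is `COC[C:4]#[N+:1][N-:6]C` plus `O=[C:3]=[O:7]`. As drawn, from left to right, this step is a loss of carbon dioxide from a 1,3,4-oxadiazol-2(3H)-one to a nitrile imine.

Note to self, get the ring straight. It is a five-membered ring, and going round it the atoms are C4, N1, N6, C3, O7, then back to C4. So C3 is the carbonyl carbon, flanked by N6 and O7, and C4 is flanked by N1 and O7. As drawn, the ring carries no formal charge anywhere.

Two ring bonds break: C4-O7 and N6-C3. Cutting those two divides the ring into a two-atom fragment, C3 and O7, and a three-atom fragment, C4, N1 and N6. Each fragment takes its own substituents along: the carbonyl oxygen stays on C3, the methoxymethyl group stays on C4, the methyl group stays on N6. No atom comes in from outside, and no hydrogen changes place. The methoxymethyl group itself is untouched, from the methylene carbon to its ether oxygen and terminal methyl.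

On the small fragment, C3-O7 rises to a double bond, which gives C3 two double bonds to oxygen and leaves O7 with C3 as its single neighbour.

On the large fragment, the new feature is the triple bond: C4-N1 rises to a triple bond. The open chain now runs from the methoxymethyl group through C4 and N1 to N6. N1 bears a formal positive charge, and N6 bears a formal negative charge beside its methyl group. Neither product contains a ring.

Both barriers count from the reactant at its lowest located minimum, at B3LYP-D3(BJ)/def2-SVP, with geometries and harmonic frequencies of that level, as an ideal gas at 298.15 K and 1 atm; in this class one molecule passes through the saddle point. The Gibbs free energy of activation is the electronic barrier plus the changes in zero-point energy and thermal enthalpy, plus the entropy term, which is minus the temperature times the change in entropy. The barrier goes from 52.5 kcal/mol in electronic energy to 48.9 kcal/mol in free energy: by -3.6 kcal/mol. By itself the entropy term is -1.0 kcal/mol: on one molecule's way to the saddle point, translation and nearly all rotation stay as they were. In the 83 reactions counted for this class the median correction is -5.0 kcal/mol, four in five from -5.7 kcal/mol to -4.2 kcal/mol; here it lies over that range. Taking 5.0 kcal/mol off the electronic barrier of each of these reactions gave the one in free energy to within 0.8 kcal/mol in at least four cases in five: the margin to keep. What the median correction gives here, 47.5 kcal/mol, misses the computed 48.9 kcal/mol by 1.4 kcal/mol: outside the margin.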